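How far along its path does the saddle point of `FC(F)(F)c1ccc(C[CH:8]=[O+:4][BH3-:1])cc1>>FC(F)(F)c1ccc(C[CH2:8][O:4][BH2:1])cc1` lie, and where does that stand among steps of its kind?

Start at the reacting atoms and read outward. B1 carries three hydrogens, one of them named H1, and its fourth bond goes to O4. The drawing gives B1 a formal negative charge. O4 carries the formal positive charge and has two neighbours, B1 and C8. C8 is joined to O4 by a double bond and bears one unnamed hydrogen, and its remaining bond goes to a methylene group. That methylene group links C8 to a benzene ring, and the ring carries a trifluoromethyl group para to the methylene group. So the trifluoromethyl group stands on the ring, some bonds away from C8, and B1 bears hydrogens and O4 and nothing else.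

As drawn, from left to right, this step is a hydride shift from boron to carbon in the Lewis adduct of a borane and a carbonyl compound.

Now compare the two sides atom by atom. The bond H1-C8 forms. The bond B1-H1 breaks. That makes one bond formed and one broken. C8-O4 drops to a single bond. B1-O4 is drawn as a single bond on both sides. In the product, B1 keeps two hydrogens and O4, which leaves it with three bonds. O4 has two single bonds, to B1 and to C8, and both formal charges are gone, so the product is drawn neutral. C8 now bears two hydrogens, the former H1 and the one it already had, and it is a methylene carbon next to the methylene group that links it to the ring. The two unnamed hydrogens that remain on B1 stay where they are as drawn, and so do the benzene ring and the trifluoromethyl group. H1 starts on B1 and ends on C8, and those two atoms are bonded to each other on neither side, because O4 stands between them. The atoms B1, O4 and C8 stay linked in that order on both sides.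

Counted from the minimum at the reactant end of the path, the energies are electronic, at B3LYP-D3(BJ)/def2-SVP in the gas phase; how far a bond has come is measured by the share made of its change in Wiberg bond order from end to end of the path. 15.2 kcal/mol up to the saddle point, -39.1 kcal/mol from end to end of the path. The saddle point has H1-C8 at 2.12 Å (bond order 0.05) and B1-H1 at 1.24 Å (bond order 0.89). At the saddle point the two forming and breaking bonds have come 5% of their way on the mean; its class, 85 steps computed alike, has a median of 10%, with eight of ten from 4% to 14%: this step lies at the lower edge of that span, within a point of its end. Halved at the median of their reaction energies, -37.5 kcal/mol, these steps show a median of 12% at the saddle points of the more downhill half and of 10% in the other half: 2 points apart, the more downhill half the further along, but step by step the tie is weak (a correlation of -0.16 between reaction energy and progress; short of -0.50): in this class the two halves do not part clearly; this step is of the more downhill half. Its class beside two others computed alike, in the order of their median reaction energies; each gives that median and the median of how far the bonds have come at the saddle points: this step's own class, 85 steps: -37.5 kcal/mol, 10%; 2,118 steps of the kind a Claisen-type [3,3]-sigmatropic rearrangement of an allyl vinyl or allyl aryl ether, sulfide or amine: -16.3 kcal/mol, 44%; 482 steps of the kind a retro-hetero-Diels-Alder loss of carbon dioxide from a 3,6-dihydro-2-pyranone to a diene: -0.4 kcal/mol, 53%. A next step of this step's class has 6 points to allow for around the class's median: eight of ten or more of its steps keep within that.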